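`C[Se@:9](=[O:8])[C:2](C)(C)[CH2:4]C1CCC1`

One bond has to be made, H4-O8, and two have to be broken, H4-C4 and C2-Se9, in the step `C[Se@:9](=[O:8])[C:2](C)(C)[CH2:4]C1CCC1>>C[Se:9][OH:8].C[C:2](C)=[CH:4]C1CCC1`.

The step drawn here, read from left to right, is a selenoxide syn elimination.

What is the molecule on the left? It is the selenoxide `C[Se@:9](=[O:8])[C:2](C)(C)[CH2:4]C1CCC1`. Its selenium, Se9, carries a methyl group and is joined to O8 by a bond drawn double. Se9 is also drawn as a stereocentre.

What sits at the two carbons that react? C2 is a quaternary carbon: besides Se9 and C4 it bears two methyl groups. C4 is a methylene carbon with a cyclobutyl group. It has two hydrogens, and H4 is the one that reacts.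

Where do the reacting atoms stand relative to each other? O8 and H4 are the two ends of the chain O8, Se9, C2, C4, H4.

What stands on the right? Two molecules stand there. The first is methylselenenic acid, `C[Se:9][OH:8]`. In it H4-O8 is the new bond of a hydroxyl group, and the bond between selenium and oxygen is drawn single. Selenium holds two single bonds in this molecule, and its stereocentre is gone.

The second is the alkene `C[C:2](C)=[CH:4]C1CCC1`, in which C4-C2 rises to a double bond. C2 is the end of that double bond with the two methyl groups, and C4 is the end with the cyclobutyl group and the remaining hydrogen.

Energies, geometries and harmonic frequencies alike come from B3LYP-D3(BJ)/def2-SVP, gas phase; each reaction energy is the difference between the separate, relaxed molecules of the two sides: what the product side has, less what the reactant side has; throughout this class one molecule becomes two.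

This step's reaction energy: 1.6 kcal/mol in electronic energy, -0.8 kcal/mol with zero-point energy; the correction is -2.4 kcal/mol.

Every vibration keeps some energy even at absolute zero, its zero-point energy; where one molecule splits, some of its vibrations turn into translation and rotation of the two parts, which takes from the product side's zero-point energy.

Across all classes, over 8,144 computed steps in which one molecule becomes two (none larger than 24 non-hydrogen atoms), around a median of -3.8 kcal/mol, four in five of the corrections lie from -5.0 kcal/mol to -2.4 kcal/mol; a step of an unknown class can go by this: take 3.8 kcal/mol off its electronic reaction energy, give or take 1.4 kcal/mol.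

Among 106 counted steps of this class the median correction is -2.3 kcal/mol; -2.7 kcal/mol to -1.9 kcal/mol holds four in five; the step told here stands inside that range.

On a further step of the class the estimate of the reaction energy with zero-point energy is its electronic reaction energy less 2.3 kcal/mol, give or take 0.4 kcal/mol (how far that range reaches from its median); a margin here is on the correction alone, not on the reaction energy's own accuracy.

The coarser rule, worked on this step, gives -2.2 kcal/mol where the calculation has -0.8 kcal/mol: 1.4 kcal/mol apart, inside the coarser rule's margin of 1.4 kcal/mol.

The class's rule yields 1.6 kcal/mol less 2.3 kcal/mol, that is -0.7 kcal/mol, and leaves 0.1 kcal/mol to the computed -0.8 kcal/mol: inside the class's margin of 0.4 kcal/mol; here the class's rule comes nearer.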